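`Cl[c:5]1o[cH:9][cH:8][cH:1]1.O=C[CH:6]=[CH2:3]`

One position varies in this series: the group on C5, a furan carbon bonded to the ring oxygen. Five groups are tried there, chloro, methoxy, methylthio, acetamido and ethyl, and each furan meets the same partner, `C=CC=O`. The chloro case, `Cl[c:5]1o[cH:9][cH:8][cH:1]1.O=C[CH:6]=[CH2:3]>>O=C[C@@H:6]1[C@H:9]2O[C@:5](Cl)([CH:1]=[CH:8]2)[CH2:3]1`, shows the bond changes common to all five. Two bonds form, C5-C3 and C9-C6, and the reacting atoms form a ring of six atoms at the transition state. C3-C6 drops to a single bond, as do C5-C1 and C8-C9, while C1-C8 rises to a double bond. In the product, the ring oxygen bridges C5 and C9, and the varied group remains on C5.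

What differs between the members is the atom bound to C5 and whatever that atom carries. In `Cl[c:5]1[cH:1][cH:8][cH:9]o1` it is a lone chlorine atom. In `CO[c:5]1[cH:1][cH:8][cH:9]o1` and `CS[c:5]1[cH:1][cH:8][cH:9]o1` it is an oxygen and a sulfur respectively, each carrying a methyl group, and these two members form the one pair as drawn. In `CC(=O)N[c:5]1[cH:1][cH:8][cH:9]o1` it is a nitrogen bearing a hydrogen and an acetyl group, and in `CC[c:5]1[cH:1][cH:8][cH:9]o1` it is the methylene carbon of the ethyl group. The group thus sits directly on C5, one end of the new bond C5-C3, whereas C9, the carbon at the end of the other new bond, carries a hydrogen in every member. Three questions are open. How high is each barrier, how far has each new bond come at the saddle point, and what energy does each reaction carry from start to finish?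

The barriers come first, and with them the convention for every energy in this discussion: the level is ωB97M-V/def2-TZVP//B3LYP-D3(BJ)/def2-SVP in the gas phase and the energies are given in electronic energy, unless something else is named; a barrier is counted from the separated molecules. Beginning with the lone chlorine and the oxygen-linked group, the barrier in electronic energy above the separated molecules at ωB97M-V/def2-TZVP//B3LYP-D3(BJ)/def2-SVP in the gas phase for the chloro member, 17.6 kcal/mol, and that for the methoxy member, 17.9 kcal/mol, are about the same. The sulfur-linked and nitrogen-linked groups form the next pair: the barrier in electronic energy above the separated molecules at ωB97M-V/def2-TZVP//B3LYP-D3(BJ)/def2-SVP in the gas phase for the methylthio member, 18.8 kcal/mol, and that for the acetamido member, 18.0 kcal/mol, are about the same. With carbon on C5, the calculation finds a 17.1 kcal/mol barrier in electronic energy above the separated molecules at ωB97M-V/def2-TZVP//B3LYP-D3(BJ)/def2-SVP in the gas phase for the ethyl member. Across the five furans there is a range of 1.7 kcal/mol between the lowest and the highest value of the barrier in electronic energy above the separated molecules at ωB97M-V/def2-TZVP//B3LYP-D3(BJ)/def2-SVP in the gas phase in the series.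

Which of the two new bonds has come further at the saddle point, and by how much? By bond order is meant the Wiberg bond order in the IAO basis, at B3LYP-D3(BJ)/def2-SVP. On the position of the saddle point along the path, the transition state is central in all five members. Taking the groups in turn, C5-C3 has covered 56% of the way to its product bond order at the transition state of the chloro member, and C9-C6 has covered 27% of the way to its product bond order. With oxygen on C5, C5-C3 has covered 54% of the way to its product bond order at the transition state of the methoxy member, while C9-C6 has covered 31% of the way to its product bond order. Sulfur in that place gives a parallel pair of values: C5-C3 has covered 58% of the way to its product bond order at the transition state of the methylthio member, and C9-C6 has covered 28% of the way to its product bond order. For the acetamido group, C5-C3 has covered 57% of the way to its product bond order at the transition state of the acetamido member, and C9-C6 has covered 24% of the way to its product bond order. The ethyl group completes the set: C5-C3 has covered 60% of the way to its product bond order at the transition state of the ethyl member, and C9-C6 has covered 25% of the way to its product bond order.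

What do the distances in the optimised structures say? C9-C6 at the transition state of the chloro member, 2.47 Å, is longer than C5-C3, 1.92 Å, and C9-C6 at the transition state of the methoxy member, 2.36 Å, is longer than C5-C3, 1.96 Å. Turning to the sulfur-linked and nitrogen-linked groups, C5-C3 at the transition state of the methylthio member, 1.91 Å, is shorter than C9-C6, 2.44 Å, and C9-C6 at the transition state of the acetamido member, 2.54 Å, is longer than C5-C3, 1.91 Å. For the carbon-linked group, C5-C3 at the transition state of the ethyl member, 1.88 Å, is shorter than C9-C6, 2.51 Å.

Last comes the energy of the whole reaction, from the two separate molecules to the bridged product. With chlorine on C5, the calculation arrives at a reaction energy of -15.3 kcal/mol in electronic energy between the separate, relaxed molecules of the two sides at ωB97M-V/def2-TZVP//B3LYP-D3(BJ)/def2-SVP in the gas phase for the chloro member. The oxygen-linked group carries a reaction energy of -14.1 kcal/mol in electronic energy between the separate, relaxed molecules of the two sides at ωB97M-V/def2-TZVP//B3LYP-D3(BJ)/def2-SVP in the gas phase for the methoxy member. Its sulfur counterpart carries a reaction energy of -13.1 kcal/mol in electronic energy between the separate, relaxed molecules of the two sides at ωB97M-V/def2-TZVP//B3LYP-D3(BJ)/def2-SVP in the gas phase for the methylthio member. The nitrogen-linked group comes with a reaction energy of -13.4 kcal/mol in electronic energy between the separate, relaxed molecules of the two sides at ωB97M-V/def2-TZVP//B3LYP-D3(BJ)/def2-SVP in the gas phase for the acetamido member. With carbon on C5, the reaction has a reaction energy of -12.6 kcal/mol in electronic energy between the separate, relaxed molecules of the two sides at ωB97M-V/def2-TZVP//B3LYP-D3(BJ)/def2-SVP in the gas phase for the ethyl member.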